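Start with what you can read straight off the drawing, before any calculation enters. Here is the reaction: `O=C1CC[N+:2](=[CH2:1])[N-:8]1.CC(=O)N[C:3](C)=[CH2:6]>>CC(=O)N[C@:3]1(C)[N:8]2C(=O)CC[N:2]2[CH2:1][CH2:6]1`. Take `[CH2:1]=[N+:2]1CCC(=O)[N-:8]1` to begin with. C1 is a bare methylene end, joined by a double bond to N2, and N2 carries the formal positive charge. N8, bonded to N2, carries the formal negative charge, and next to N8 sits a carbonyl group. The ring in `C=[N+]1CCC(=O)[N-]1` has five members. Now look at `[CH2:6]=[C:3](C)NC(C)=O`. C6 is a methylene end as well, and C3, at the other end of that double bond, carries a methyl group and the nitrogen of an amide group.

As drawn, from left to right, this step is a 1,3-dipolar cycloaddition of an azomethine imine to an alkene.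

What has to change? Compare the two sides of the arrow. C1-C6 forms and N8-C3 forms, so two bonds form. C1-N2 drops to a single bond, and C6-C3 drops to a single bond. The product as drawn holds a second ring, which also has five members and shares one bond with the old ring. C3 ends up with four different neighbours: the methyl group, the amide nitrogen, N8 and C6. The transition state in the calculation is the endo one, with the methyl group on the alkene as the reference group. You now have two bonds to watch, C1-C6 and N8-C3.

Two conventions, and then we walk along the path. Unless something else is named, an energy here is an electronic energy at B3LYP-D3(BJ)/def2-SVP in the gas phase and a barrier is counted from the complex of the two partners. The bond orders are of Wiberg's kind, in the IAO basis.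

Where does the transition state lie? 35% of the stretch of the path in which the bonds change lies before the transition state. Keep your eye on C1-C6 and N8-C3 at that spot: at 35% of the stretch of the path in which the bonds change, the electronic energy at B3LYP-D3(BJ)/def2-SVP in the gas phase is 16.1 kcal/mol above the complex of the two partners, with C1-C6 at 2.08 Å (bond order 0.45), N8-C3 at 2.49 Å (0.17). Which of your two bonds has come further at the transition state? At the transition state, C1-C6 is further along than N8-C3. And how far have they come between them? The two forming bonds have made 32% of their change in bond order at the transition state, on average: by that measure (under 40% early, over 60% late) it is early; where it lies on the way, in per cent of the stretch, is another measure.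

How high is the climb? The calculation finds a barrier that comes to 16.1 kcal/mol above the complex of the two partners, in electronic energy at B3LYP-D3(BJ)/def2-SVP in the gas phase, and right beside it stands a barrier that comes to 19.0 kcal/mol above the complex of the two partners, in electronic energy at ωB97M-V/def2-TZVP//B3LYP-D3(BJ)/def2-SVP in the gas phase.

Now the sequence: do the two new bonds change together, or one after the other? Along the path N8-C3 lags behind C1-C6. Where is each of them half changed? C1-C6 is half changed at 37% of the stretch of the path in which the bonds change. N8-C3 is half changed at 69% of that stretch. The path has a single stage.

Look once more at C1-C6 and N8-C3: at 99% of the stretch of the path in which the bonds change, the electronic energy at B3LYP-D3(BJ)/def2-SVP in the gas phase is 13.5 kcal/mol below the complex of the two partners, with C1-C6 at 1.54 Å (bond order 0.99), N8-C3 at 1.59 Å (0.86). The point at 99% of that stretch is not the path's end: its energy stands 8.7 kcal/mol above the minimum at the product end of the path. The whole step comes out with a reaction energy of -22.2 kcal/mol between the minima at the two ends of the path, in electronic energy at B3LYP-D3(BJ)/def2-SVP in the gas phase.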